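`FC(F)[CH2:2][OH:3].C[C:8](C)=[N:5]CC#N`

The one position that varies in this series is the group on N5, and four groups are tried there: cyanomethyl, ethyl, pentafluorophenyl and 3-chlorophenyl. The cyanomethyl member is drawn as `FC(F)[CH2:2][OH:3].C[C:8](C)=[N:5]CC#N>>FC(F)[CH:2]=[O:3].C[CH:8](C)[NH:5]CC#N`. The alcohol `[OH:3][CH2:2]C(F)F` stays the same in all four members, and it hands two hydrogens over to the carbon-nitrogen double bond of the second molecule: H2 passes from C2 to C8, and H3 passes from O3 to N5. Two bonds form, H2-C8 and H3-N5, and two bonds break, H2-C2 and O3-H3. As drawn, C2-O3 rises to a double bond and C8-N5 drops to a single bond. One product is `[O:3]=[CH:2]C(F)F` in every member; the other carries the varied group on a nitrogen that now bears H3, as in `C[CH:8](C)[NH:5]CC#N`. The varied group is bonded directly to N5, the atom that takes up H3, and C8 stands on the other side of N5. The reacting atoms C2, O3, C8 and N5 are the same in all members, and the difference begins one bond away from N5. Read from the drawings, the members form two pairs, by the atom that is bonded to N5. In `C[C:8](C)=[N:5]CC#N` and `CC[N:5]=[C:8](C)C` N5 bears a methylene end, a saturated carbon; it carries the cyano group in the cyanomethyl member and a methyl group in the ethyl member. In `C[C:8](C)=[N:5]c1c(F)c(F)c(F)c(F)c1F` and `C[C:8](C)=[N:5]c1cccc(Cl)c1` N5 bears a carbon of a benzene ring. That ring has fluorine on all five remaining ring carbons in the pentafluorophenyl member, and a single chlorine two ring bonds from the carbon on N5 in the 3-chlorophenyl member, with hydrogen on the other four ring carbons. Three questions are open. How high is the barrier in each member? Does the reaction energy change along with it? And which feature of the transition state changes from member to member along with it? Throughout, energies are given in electronic energy at ωB97M-V/def2-TZVP//B3LYP-D3(BJ)/def2-SVP in the gas phase and a barrier is counted from the separated molecules, unless something else is named. In the calculation, in rising order of the barrier in electronic energy above the separated molecules at ωB97M-V/def2-TZVP//B3LYP-D3(BJ)/def2-SVP in the gas phase: the ethyl member, 25.0 kcal/mol; the 3-chlorophenyl member, 28.9 kcal/mol; the cyanomethyl member, 30.1 kcal/mol; the pentafluorophenyl member, 33.5 kcal/mol. Across the four members this gives a range of 8.5 kcal/mol between the lowest and the highest value of the barrier in electronic energy above the separated molecules at ωB97M-V/def2-TZVP//B3LYP-D3(BJ)/def2-SVP in the gas phase in the series. For the same four transition states the calculation also yields a range of 7.5 kcal/mol between the lowest and the highest value of the barrier in electronic energy above the separated molecules at B3LYP-D3(BJ)/def2-SVP in the gas phase in the series. Now the reaction energies. As computed, in rising order of the reaction energy in electronic energy between the separate, relaxed molecules of the two sides at ωB97M-V/def2-TZVP//B3LYP-D3(BJ)/def2-SVP in the gas phase: the 3-chlorophenyl member, 3.2 kcal/mol, and the cyanomethyl member, 3.4 kcal/mol, and the pentafluorophenyl member, 3.9 kcal/mol, about the same; the ethyl member, 5.0 kcal/mol. What do the transition states look like? Bond orders are Wiberg bond orders in the IAO basis, at B3LYP-D3(BJ)/def2-SVP. In the optimised structures, the transition state is central in all four members. The saddle point has H2-C8 measuring 1.53 Å at the transition state of the ethyl member and H2-C2 measuring 1.26 Å. Its counterpart has H2-C8 measuring 1.50 Å at the transition state of the pentafluorophenyl member and H2-C2 measuring 1.26 Å. By the computed bond orders, H2-C8 has covered 34% of the way to its product bond order at the transition state of the ethyl member, and H2-C2 has covered 37% of the way to its product bond order. How long is O3-H3 at this point? From the optimised geometries, in rising order of the length of O3-H3 at the transition state: the cyanomethyl member, 1.42 Å, and the pentafluorophenyl member, 1.45 Å, about the same; the 3-chlorophenyl member, 1.56 Å; the ethyl member, 1.62 Å. Does this distance go along with the barrier here? Among the four members, in every pair that differs in both, the lower barrier in electronic energy above the separated molecules at ωB97M-V/def2-TZVP//B3LYP-D3(BJ)/def2-SVP in the gas phase goes with the longer O3-H3 distance at the transition state; in one further pair the barrier differs though that distance does not. The next bond to ask about is H3-N5. How far has it come at the transition state? By the same measure, H3-N5 has covered 68% of the way to its product bond order at the transition state of the cyanomethyl member, and H3-N5 has covered 72% of the way to its product bond order at the transition state of the pentafluorophenyl member. Likewise, H3-N5 has covered 76% of the way to its product bond order at the transition state of the 3-chlorophenyl member, and H3-N5 has covered 79% of the way to its product bond order at the transition state of the ethyl member. Does this share go along with the barrier here? Among the four members, in every pair that differs in both, the lower barrier in electronic energy above the separated molecules at ωB97M-V/def2-TZVP//B3LYP-D3(BJ)/def2-SVP in the gas phase goes with the larger share of its change in bond order that H3-N5 has made at the transition state; in three further pairs the barrier differs though that share does not.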